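Look at the reaction as drawn, class: `COC(OC)/[CH:4]=[CH:9]/[CH2:5][B:8]1OCCO1>>COC(OC)[C@@H:4]([CH:9]=[CH2:5])[B:8]1OCCO1`. On the left, the methylene carbon C5 carries the boron atom B8. The boron atom sits in a five-membered ring with two oxygens and two carbons. C5 is joined to C9, C9 is double-bonded to C4, and C4 carries a carbon with two methoxy groups. On the right, B8 sits on C4, which still carries that same carbon, and C9 and C5 make up a terminal vinyl group.

Which bonds have to change? B8-C4 forms and B8-C5 breaks. The drawing also moves the double bond: C9-C4 drops to a single bond and C5-C9 rises to a double bond. As drawn, from left to right, this step is a 1,3-borotropic shift of an allylboron compound.

What would you make of this with only the structures in hand? The forecaster pictured a compact bridged arrangement with B8 spanning C4 and C5. It reasoned that the two ring oxygens would feed lone-pair density into the empty p orbital of boron, and that this would weaken the bridging and raise the barrier. It expected the barrier to reflect the bridged geometry and the dampened boron acceptor. The forecaster argued that the allyl fragment was nearly symmetric electronically, so making the bond to C4 and breaking the bond to C5 should advance together. It expected the transition state to sit near the middle of the path. It also expected a single stage with no intermediate.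

Now you can turn to the calculation. Here the level is B3LYP-D3(BJ)/def2-SVP in the gas phase, energies are told in electronic energy and a barrier is measured from the minimum at the reactant end of the path, save where something else is named. Bond orders are Wiberg bond orders in the IAO basis and charges are IAO charges.

Where does the transition state lie? 54% of the stretch of the path in which the bonds change lies before the transition state. Watch B8-C4 and B8-C5 there: at 54% of the stretch of the path in which the bonds change, the electronic energy at B3LYP-D3(BJ)/def2-SVP in the gas phase is 40.2 kcal/mol above the minimum at the reactant end of the path, with B8-C4 at 1.83 Å (bond order 0.50), B8-C5 at 1.87 Å (0.50). At the saddle point, B8-C4 and B8-C5 are about equally far along at the transition state. The sequence: the blind forecast that the two bonds would change together along the path is left without a verdict here. As for the place of the saddle point, the blind forecast that the transition state would be central holds: early or late is judged here by the bond orders: on average the two forming and breaking bonds have come 51% of their way at the transition state (early under 40%, late over 60%), which makes it central; the place on the way, in per cent of the stretch, is a second measure.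

How high is the barrier? The calculation gives a barrier of 39.2 kcal/mol in electronic energy above the minimum at the reactant end of the path at ωB97M-V/def2-TZVP//B3LYP-D3(BJ)/def2-SVP in the gas phase. Next to it stands a barrier of 40.2 kcal/mol in electronic energy above the minimum at the reactant end of the path at B3LYP-D3(BJ)/def2-SVP in the gas phase. The blind forecast of 31.0 kcal/mol for the barrier in electronic energy above the minimum at the reactant end of the path at B3LYP-D3(BJ)/def2-SVP in the gas phase turned out 9.2 kcal/mol too low. The blind forecast that the path would run in one stage holds: along the path the bonds change in one stage.

Keep your eye on B8-C4 and B8-C5 further along: at 100% of the stretch of the path in which the bonds change, the electronic energy at B3LYP-D3(BJ)/def2-SVP in the gas phase is 17.9 kcal/mol above the minimum at the reactant end of the path, with B8-C4 at 1.56 Å (bond order 0.89), B8-C5 at 2.51 Å (0.08). One caution: the point at 100% of that stretch is not the path's end: its energy stands 18.6 kcal/mol above the minimum at the product end of the path. The step as a whole comes out with a -0.7 kcal/mol reaction energy in electronic energy between the minima at the two ends of the path at B3LYP-D3(BJ)/def2-SVP in the gas phase.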